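`O=[N+]([O-])/[CH:7]=[CH:4]/[CH:6]=[CH2:2].N#C/[CH:5]=[CH:3]/C#N`

One group differs between my two structures, and it sits on C7. The nitro member has the diene `C=C/C=C/[N+](=O)[O-]`. The methyl member has the diene `C=C/C=C/C`. The partner in both is `N#C/C=C/C#N`. I write out the nitro case with its labels: `O=[N+]([O-])/[CH:7]=[CH:4]/[CH:6]=[CH2:2].N#C/[CH:5]=[CH:3]/C#N>>N#C[C@H:5]1[CH2:2][CH:6]=[CH:4][C@H:7]([N+](=O)[O-])[C@@H:3]1C#N`.

Now I read the bonds. C7 and C2 are the two ends of the diene. C2 is a bare methylene end in both members. Each of C5 and C3 carries a cyano group in both members. Two bonds must form: C2-C5 and C7-C3. The group therefore stands directly on an atom that gains a bond. The new ring runs C2, C6, C4, C7, C3, C5, six atoms in all. C6-C4 rises to a double bond. C2-C6, C4-C7 and C5-C3 each drop to a single bond.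

I have three questions. What does the change on C7 do to the barrier? What happens at the bond on C7 itself? Where does each step end?

I start with the barrier, and I fix my energies. Unless something else is named, an energy here is an electronic energy at ωB97M-V/def2-TZVP on geometries from B3LYP-D3(BJ)/def2-SVP in the gas phase, and a barrier is counted from the separated molecules. Now the comparison. Going from the methyl member to the nitro member raises the barrier in electronic energy above the separated molecules at ωB97M-V/def2-TZVP//B3LYP-D3(BJ)/def2-SVP in the gas phase by 4.6 kcal/mol, from 14.8 kcal/mol to 19.4 kcal/mol.

Next, the transition states. In each one the reacting atoms form a ring of six atoms. The bond to ask about is the one on the changed atom, C7-C3. I set it against C2-C5, at the methylene end. I judge progress by bond order. The bond orders are of Wiberg's kind, in the IAO basis, at B3LYP-D3(BJ)/def2-SVP. Does C7-C3 trail C2-C5 in the nitro member? C2-C5 and C7-C3 are about equally far along at the transition state of the nitro member. And in the methyl member? C2-C5 and C7-C3 are about equally far along at the transition state of the methyl member.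

Where on the path does each saddle point sit? The transition state is early in both members. I put the two members side by side. The two members are about the same in the mean share of their change in bond order that the two forming bonds have made, the share of its change in bond order that C2-C5 has made, the share of its change in bond order that C7-C3 has made and the synchronicity, all at the transition state.

Now the end of the step, with the ring closed. The reaction energy in electronic energy between the separate, relaxed molecules of the two sides at ωB97M-V/def2-TZVP//B3LYP-D3(BJ)/def2-SVP in the gas phase for the nitro member, -44.7 kcal/mol, is higher than that for the methyl member, -48.3 kcal/mol.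

I take the two barriers once more, from the geometry step itself. The barrier in electronic energy above the separated molecules at B3LYP-D3(BJ)/def2-SVP in the gas phase for the methyl member, 9.5 kcal/mol, is lower than that for the nitro member, 13.5 kcal/mol.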